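Bonds to make and break, as drawn in `FC(F)(F)Oc1c[cH:5][cH:1][cH:11][c:2]1[O:7][CH2:3][CH:8]=[CH2:6]>>FC(F)(F)OC1=C[CH:5]=[CH:1][C@@H:11]([CH2:6][CH:8]=[CH2:3])[C:2]1=[O:7]`: C11-C6 forms, O7-C3 breaks. Those are the only two bonds that appear or vanish; the other six changes are changes of order.

Left side first. `[CH2:6]=[CH:8][CH2:3][O:7][c:2]1[cH:11][cH:1][cH:5]cc1OC(F)(F)F` is a six-membered carbon ring with oxygen on two neighbouring carbons. One oxygen belongs to the trifluoromethoxy group. The other, O7, stands on C2 and carries the allyl chain, which runs O7, C3, C8, C6, with the double bond between C8 and C6 and with C6 as the methylene end. C2 has two ring neighbours: the carbon bearing the trifluoromethoxy group, and C11, which bears a hydrogen. Going on round the ring from C11 come C1, C5 and an unlabelled carbon, all three with a hydrogen.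

The right side, `[CH2:3]=[CH:8][CH2:6][C@@H:11]1[CH:1]=[CH:5]C=C(OC(F)(F)F)[C:2]1=[O:7]`, is a six-membered ring with a ketone at C2. The hydrogen is still on C11, and C11 now also holds the chain through C6. So the chain has turned end for end: C6 was the end away from oxygen and is now the point of attachment, while C3, once on O7, is the new methylene end.

Now the rest of the changes, place by place. In the chain, C8-C6 drops to a single bond and C3-C8 rises to a double bond. At the oxygen, C2-O7 rises to a double bond, the ketone of the right side. In the ring, C11-C2 drops to a single bond, C11-C1 drops to a single bond, and C1-C5 rises to a double bond.

At the transition state, six of the labelled atoms form a ring, C11, C6, C8, C3, O7 and C2, and its shape is a boat. C1 and C5 lie outside that ring, so a bond that changes lies outside it too.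

Energies are electronic, at B3LYP-D3(BJ)/def2-SVP; the barrier is counted from the minimum at the reactant end of the path; each number in a solvent rests on single points at the gas-phase geometries and is set against the gas phase; 0.5 kcal/mol or less counts as about the same. For this step the calculation finds a barrier of 35.1 kcal/mol in the gas phase. The conductor-like model lowers the barrier by 2.4 kcal/mol in acetonitrile and lowers it by 1.3 kcal/mol in toluene. SMD lowers the barrier by 2.2 kcal/mol in acetonitrile and lowers it by 1.1 kcal/mol in toluene. The conductor-like model and SMD lie within 0.5 kcal/mol of each other in the barrier, for each solvent. By charge is meant the IAO charge. The labelled atoms are C2, C11, C1 and C5 of the six-membered carbon ring, the ether oxygen O7, and the allyl carbons C3, C8 and C6; at them C11-C6 forms, O7-C3 breaks, C2-O7 rises to a double bond, C3-C8 rises to a double bond, C1-C5 rises to a double bond, C11-C2 drops to a single bond, C8-C6 drops to a single bond and C11-C1 drops to a single bond. Signs aside, the labelled atoms bear 0.25 e more charge at the transition state than at the reactant end of the path. Of every 100 steps computed alike whose labelled atoms bear over 0.10 e more charge, signs aside, at the transition state, acetonitrile in the conductor-like model lowers the barrier in 64, leaves it about the same in 20 and raises it in 16: this step is one of the 64 with the lower barrier; in SMD acetonitrile lowers this step's barrier.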